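I start with the bonds, and the drawing of the step names them: `C=C[N:5]=[N+:6]=[N-:4].COC(C[C:7]#[CH:8])OC>>C=C[n:5]1[n:6][n:4][c:7](CC(OC)OC)[cH:8]1`. N5-C8 forms. N4-C7 forms. No bond is drawn as breaking. I read the azide end to end. N5 carries the vinyl group and stands at one end of the chain N5, N6, N4. N6 has the formal positive charge, N4 the formal negative one. In the other molecule, C8 carries one hydrogen. C7 carries a methylene group that leads to a carbon with two methoxy groups. So N5 goes to the carbon with the hydrogen, and N4 goes to the carbon with the side chain. The product ring runs through N5, N6, N4, C7 and C8, five atoms in all. The vinyl group stays on N5, and the side chain stays on C7. N5-N6 and N6-N4 are drawn double in the azide and as ring bonds in the product. C8-C7 is drawn triple in the alkyne and as a ring bond in the product.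

The step drawn here, read from left to right, is a 1,3-dipolar cycloaddition of an azide to an alkyne.

The saddle point and the minima on both sides were optimised at B3LYP-D3(BJ)/def2-SVP in the gas phase. Every other level I take is a single point on those structures. My questions are plain. How high is the barrier at each level? What is the reaction energy at each? How far does each barrier stand from the one at the level of the structures?

Unless the sentence names something else, read every energy as electronic energy at B3LYP-D3(BJ)/def2-SVP in the gas phase and every barrier as measured from the separated molecules.

I begin with the level that produced the structures. The climb comes out as a 14.3 kcal/mol barrier in electronic energy above the separated molecules at B3LYP-D3(BJ)/def2-SVP in the gas phase. The whole step comes to a -73.8 kcal/mol reaction energy in electronic energy between the separate, relaxed molecules of the two sides at B3LYP-D3(BJ)/def2-SVP in the gas phase.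

Now I leave that level and take M06-2X/6-31G(d). Here the calculation finds an 18.9 kcal/mol barrier in electronic energy above the separated molecules at M06-2X/6-31G(d)//B3LYP-D3(BJ)/def2-SVP in the gas phase. The step as a whole comes to a -78.2 kcal/mol reaction energy in electronic energy between the separate, relaxed molecules of the two sides at M06-2X/6-31G(d)//B3LYP-D3(BJ)/def2-SVP in the gas phase. With B3LYP-D3(BJ)/def2-SVP as the reference, M06-2X/6-31G(d)//B3LYP-D3(BJ)/def2-SVP gives a barrier, counted from the separated molecules, that is 4.6 kcal/mol higher, in electronic energy in the gas phase.

What do I get if I keep that functional and change the basis set? I move to M06-2X/def2-TZVP. This single point yields a 23.2 kcal/mol barrier in electronic energy above the separated molecules at M06-2X/def2-TZVP//B3LYP-D3(BJ)/def2-SVP in the gas phase. For the two sides of the step I note a -69.8 kcal/mol reaction energy in electronic energy between the separate, relaxed molecules of the two sides at M06-2X/def2-TZVP//B3LYP-D3(BJ)/def2-SVP in the gas phase. With B3LYP-D3(BJ)/def2-SVP as the reference, M06-2X/def2-TZVP//B3LYP-D3(BJ)/def2-SVP gives a barrier, counted from the separated molecules, that is 8.9 kcal/mol higher, in electronic energy in the gas phase.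

I turn to a different functional, PBE0-D3(BJ)/def2-TZVP. Its single point carries a 17.2 kcal/mol barrier in electronic energy above the separated molecules at PBE0-D3(BJ)/def2-TZVP//B3LYP-D3(BJ)/def2-SVP in the gas phase. Across the step I write down a -76.4 kcal/mol reaction energy in electronic energy between the separate, relaxed molecules of the two sides at PBE0-D3(BJ)/def2-TZVP//B3LYP-D3(BJ)/def2-SVP in the gas phase. With B3LYP-D3(BJ)/def2-SVP as the reference, PBE0-D3(BJ)/def2-TZVP//B3LYP-D3(BJ)/def2-SVP gives a barrier, counted from the separated molecules, that is 2.9 kcal/mol higher, in electronic energy in the gas phase.

One level remains: ωB97X-D/6-311+G(d,p). The climb here comes out as a 20.2 kcal/mol barrier in electronic energy above the separated molecules at ωB97X-D/6-311+G(d,p)//B3LYP-D3(BJ)/def2-SVP in the gas phase. The step as a whole stands at a -74.2 kcal/mol reaction energy in electronic energy between the separate, relaxed molecules of the two sides at ωB97X-D/6-311+G(d,p)//B3LYP-D3(BJ)/def2-SVP in the gas phase. With B3LYP-D3(BJ)/def2-SVP as the reference, ωB97X-D/6-311+G(d,p)//B3LYP-D3(BJ)/def2-SVP gives a barrier, counted from the separated molecules, that is 5.9 kcal/mol higher, in electronic energy in the gas phase.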